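Next to the metal we find a ring, a carboxylate and a heterocycle, all on the board here: `[Rh+2:3]<-1<-2<-3<-4(<-[n:6]5c(-c6[cH:5]cccc6)n(c6ccccc6c5=O)C(C)C)(<-[cH]5[cH]1[cH-]4[cH]3[cH]52)[O:4]C(C(C)(C)C)=[O:2]>>[Rh+2:3]<-1<-2<-3<-45(<-[cH]6[cH-]4[cH]3[cH]2[cH]16)(<-[n:6]1c(-c2[c:5]5cccc2)n(c2c(c1=O)cccc2)C(C)C)<-[O:4]=C([OH:2])C(C)(C)C`. In the starting complex Rh3 bears cyclopentadienyl and pivalate. The third neighbour is N6, a ring nitrogen of a quinazolinone that carries an isopropyl group on its other nitrogen. Arrows mark ligand atoms that lend electrons to the metal, and neighbouring carbons with arrows are held side-on as one unit. Though it is not drawn, at the start C5 is in contact with Rh3. A neural network potential named OrbMol v2 produced energies and coordinates. By the drawing, Rh3-C5 and H5-O2 form, and C5-H5 breaks. What happens here is a carbon-hydrogen cleavage at rhodium in which a bound carboxylate takes the hydrogen. Opening the carboxylate chelate comes before this step and is not in the barrier.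

The forecaster saw the drawing, the type of step and a note on the start, and no number. It took the metal for a cationic, electron-poor rhodium centre, left especially electrophilic by a plain ring without methyl donors. With N6 anchoring the substrate and C5 already touching Rh3, it judged that much of the cost of bringing the carbon-hydrogen bond to the metal had been paid. It reasoned that O2 stayed free to reach H5 while the pivalate held on through O4, that the alkyl group made the carboxylate slightly more basic, and that only rotating the carboxylate and moving the aryl ring toward planarity remained to be paid for, which pointed to a modest barrier. At the saddle point it pictured a fairly concerted transfer, with the bond from Rh3 to C5 nearly formed, the bond from C5 to H5 substantially stretched and the proton roughly midway between carbon and O2. For the end it counted a strong rhodium-aryl bond and a new metallacycle, with neutral pivalic acid still held through its carbonyl oxygen. Against these gains it set the isopropyl group, which resisted the planarity the new ring demanded, and the weaker hold of a neutral acid, and it settled on a step only slightly downhill.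

Now we turn to the calculated bonds. Rh3-C5 moves from 2.56 Å at the outset to 2.22 Å at the top and to 2.03 Å at the finish. The guess for Rh3-C5 at the transition state, 2.16 Å, came out 0.06 Å too short. At the outset C5-H5 is 1.08 Å, at the top 1.31 Å. The forecast of 1.36 Å for C5-H5 in the transition structure lay 0.05 Å too long. H5-O2 goes from 1.35 Å at the top to 0.98 Å at the finish. The angle C5-H5-O2 is 159° at the top, and Rh3-O4 moves from 2.03 Å through 2.07 Å at the top to 2.15 Å. OrbMol v2 was fitted to ωB97M-V/def2-TZVPD, and a small network taught at this level on similar steps corrected its electronic energies. The complex bears one positive charge overall, and the counterion was left out. The scale is gas-phase electronic energy, from the starting form. We get an activation barrier of 9.3 kcal/mol. One starting conformer lies behind the barrier. The forecast of 10.0 kcal/mol for the barrier came out 0.7 kcal/mol too high. Zero-point energy is missing from the electronic energies, and a hydrogen moves in this step. The end lies 7.9 kcal/mol below the start. We also write an activation barrier of 17.2 kcal/mol for the way back. For the end minus the start the forecast was -3.0 kcal/mol, 4.9 kcal/mol too high.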